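Student: For `Fc1cc(F)cc(C[C:9]#[CH:5])c1.C[BH:6]C>>C[B:6](C)/[CH:5]=[CH:9]/Cc1cc(F)cc(F)c1`, where partner A is `[CH:5]#[C:9]Cc1cc(F)cc(F)c1`, which bears C5 and C9, and partner B is `C[BH:6]C`, which bears H6 and B6, which partner gives electrons, which bond moves first, and how high is the climb?

Tutor: Start with the frontier orbitals of partner A, which has the HOMO of partner A at -7.0 eV at B3LYP-D3(BJ)/def2-SVP and the LUMO of partner A at -0.7 eV at B3LYP-D3(BJ)/def2-SVP. Partner B has the HOMO of partner B at -8.3 eV at B3LYP-D3(BJ)/def2-SVP and the LUMO of partner B at -0.7 eV at B3LYP-D3(BJ)/def2-SVP. Which pairing of filled and empty orbital is the closer one? The gap from the HOMO of partner B to the LUMO of partner A at B3LYP-D3(BJ)/def2-SVP, 7.6 eV, is larger than the gap from the HOMO of partner A to the LUMO of partner B at B3LYP-D3(BJ)/def2-SVP, 6.3 eV.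

As drawn, from left to right, this step is a hydroboration of an alkyne by a free monomeric borane, boron and hydrogen adding to one side over four centres. Now read the drawing. C5 is the end carbon of the alkyne with its hydrogen; C9 is the inner carbon, and it carries the methylene group that leads to the ring with two fluorines. B6 carries two methyl groups and H6. Two bonds form, C5-B6 and C9-H6, B6-H6 breaks, and C5-C9 drops to a double bond. Boron ends up on C5, hydrogen on C9. For what comes next, the bond orders are of Wiberg's kind, in the IAO basis and the charges are IAO charges, at B3LYP-D3(BJ)/def2-SVP. How long are these bonds at the saddle point, and how far has each come?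

The optimised saddle point, with a single imaginary frequency of 320i cm-1, has 1.77 Å for C5-B6 and 1.87 Å for C9-H6 and 1.25 Å for B6-H6 at the transition state. The yardsticks are a B6-H6 distance of 1.21 Å at the reactant end of the path, a C5-B6 distance of 1.56 Å at the product end of the path and a C9-H6 distance of 1.10 Å. The bond order of C5-B6 at the transition state, 0.55, is larger than that of C9-H6, 0.11, and on average the three forming and breaking bonds stand at 27% of their change in bond order at the transition state. As for position, the saddle point is early. On the sequence, along the path C5-B6 changes before C9-H6, and the path has a single stage. Which way has charge moved by this point? Partner A has given up 0.24 e of charge at the transition state, and partner B has taken up 0.24 e of charge at the transition state.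

Now the energies: unless the sentence names something else, read every energy as electronic energy at ωB97M-V/def2-TZVP on geometries from B3LYP-D3(BJ)/def2-SVP in the gas phase and every barrier as measured from the complex of the two partners. What does it cost to bend each partner into shape? The electronic distortion energy of partner A at B3LYP-D3(BJ)/def2-SVP in the gas phase, 7.2 kcal/mol, is smaller than that of partner B, 19.5 kcal/mol. Their contact brings an electronic interaction energy of -26.5 kcal/mol between the two distorted partners at the transition state at B3LYP-D3(BJ)/def2-SVP in the gas phase. How high is the climb, then? The calculation gives a barrier that comes to 6.4 kcal/mol in electronic energy above the complex of the two partners at ωB97M-V/def2-TZVP//B3LYP-D3(BJ)/def2-SVP in the gas phase. And where does the step end? The path closes with a reaction energy of -46.5 kcal/mol in electronic energy between the minima at the two ends of the path at ωB97M-V/def2-TZVP//B3LYP-D3(BJ)/def2-SVP in the gas phase.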